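Which groups sit on the reacting atoms, as drawn in `O=C1CC[N+:4](=[CH2:6])[N-:3]1.C1COC([C:2]#[CH:9])O1>>O=C1CC[N:4]2[CH2:6][C:2](C3OCCO3)=[CH:9][N:3]12`? The methylene carbon C6 hangs on N4, which bears the positive formal charge. N3 bears the negative formal charge and is bonded to the ring carbonyl carbon. N3 and N4 are neighbours in a five-membered ring. On the other partner, C2 carries the dioxolane ring and C9 carries a hydrogen atom.

What must change? Two bonds form: C6-C2 and N3-C9. The product as drawn holds a new five-membered ring. C2-C9 is drawn triple on the left and double on the right, and C6-N4 is drawn double on the left and single on the right.

The step drawn here, read from left to right, is a 1,3-dipolar cycloaddition of an azomethine imine to an alkyne.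

What could be said from the structures alone? The forecaster reasoned that the charge on N3 would be spread into the carbonyl. It judged N3 a moderately good nucleophilic end and C6 the electrophilic end. It thought the acetal only weakly withdrawing, and it judged the alkyne essentially unactivated. The forecaster argued that neither partner had a strongly polarized frontier orbital. It concluded that the barrier should be ordinary and not low. The forecaster reasoned that two new single bonds would be paid for by one alkyne pi bond and the weak pi system of the dipole. It expected the formal charges to vanish, and it concluded that the reaction energy should be strongly negative.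

Before any figure can be trusted, what exactly is being quoted? Unless something else is named, an energy here is an electronic energy at ωB97M-V/def2-TZVP on geometries from B3LYP-D3(BJ)/def2-SVP in the gas phase and a barrier is counted from the complex of the two partners.

How high, then, is the saddle point? The calculation gives a barrier of 15.3 kcal/mol at ωB97M-V/def2-TZVP//B3LYP-D3(BJ)/def2-SVP in the gas phase, in electronic energy, above the complex of the two partners. The blind forecast of 17.0 kcal/mol for the barrier in electronic energy above the complex of the two partners at ωB97M-V/def2-TZVP//B3LYP-D3(BJ)/def2-SVP in the gas phase came out 1.7 kcal/mol too high, which counts as a hit.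

Is that bare figure the one to quote? Zero-point energy comes next, with a barrier of 15.6 kcal/mol at ωB97M-V/def2-TZVP//B3LYP-D3(BJ)/def2-SVP in the gas phase, in electronic energy with zero-point energy, above the complex of the two partners. For enthalpy the path has a barrier of 14.5 kcal/mol at ωB97M-V/def2-TZVP//B3LYP-D3(BJ)/def2-SVP in the gas phase, in enthalpy, above the complex of the two partners.

The next quantity is the thermal price of reaching the saddle point, the one that enters a rate constant. The harmonic treatment yields a barrier of 18.1 kcal/mol at ωB97M-V/def2-TZVP//B3LYP-D3(BJ)/def2-SVP in the gas phase, in free energy (harmonic, 1 atm), above the complex of the two partners. Does the standard state matter? The computed value there is a barrier of 18.1 kcal/mol at ωB97M-V/def2-TZVP//B3LYP-D3(BJ)/def2-SVP in the gas phase, in free energy (harmonic, 1 M), above the complex of the two partners. What of the low modes? Their treatment brings a barrier of 17.0 kcal/mol at ωB97M-V/def2-TZVP//B3LYP-D3(BJ)/def2-SVP in the gas phase, in free energy (low modes after Grimme, 1 atm), above the complex of the two partners. The same treatment at the other standard state brings a barrier of 17.0 kcal/mol at ωB97M-V/def2-TZVP//B3LYP-D3(BJ)/def2-SVP in the gas phase, in free energy (low modes after Grimme, 1 M), above the complex of the two partners.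

What if the structures stay and the method changes? Keeping the structures of the saddle point and of the minima on both sides as B3LYP-D3(BJ)/def2-SVP gave them, the barrier in electronic energy above the complex of the two partners in the gas phase is 13.2 kcal/mol at B3LYP-D3(BJ)/def2-SVP, 15.2 kcal/mol at B3LYP-D3(BJ)/def2-TZVP, 12.5 kcal/mol at PBE0-D3(BJ)/def2-TZVP, 16.5 kcal/mol at ωB97X-D/6-311+G(d,p) and 15.3 kcal/mol at ωB97M-V/def2-TZVP. Taking these one by one, set against B3LYP-D3(BJ)/def2-SVP, B3LYP-D3(BJ)/def2-TZVP//B3LYP-D3(BJ)/def2-SVP raises the barrier, counted from the complex of the two partners, by 2.0 kcal/mol; both barriers are in electronic energy in the gas phase. Next, set against B3LYP-D3(BJ)/def2-SVP, PBE0-D3(BJ)/def2-TZVP//B3LYP-D3(BJ)/def2-SVP moves the barrier, counted from the complex of the two partners, by 0.7 kcal/mol: the two values count as about the same; both barriers are in electronic energy in the gas phase. Then, set against B3LYP-D3(BJ)/def2-SVP, ωB97X-D/6-311+G(d,p)//B3LYP-D3(BJ)/def2-SVP raises the barrier, counted from the complex of the two partners, by 3.3 kcal/mol; both barriers are in electronic energy in the gas phase.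

What remains is the surrounding medium, with two solvents and two models of each. For the first solvent, at B3LYP-D3(BJ)/def2-SVP, in electronic energy, a conductor-like polarizable continuum model of acetonitrile in place of the gas phase raises the barrier, counted from the complex of the two partners, by 2.5 kcal/mol. With its second model, at B3LYP-D3(BJ)/def2-SVP, in electronic energy, the SMD (solvation model based on density) continuum model of acetonitrile in place of the gas phase raises the barrier, counted from the complex of the two partners, by 2.0 kcal/mol. For the other solvent, at B3LYP-D3(BJ)/def2-SVP, in electronic energy, a conductor-like polarizable continuum model of toluene in place of the gas phase raises the barrier, counted from the complex of the two partners, by 1.3 kcal/mol. With its second model, at B3LYP-D3(BJ)/def2-SVP, in electronic energy, the SMD (solvation model based on density) continuum model of toluene in place of the gas phase moves the barrier, counted from the complex of the two partners, by 0.7 kcal/mol: the two values count as about the same.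

Where does the step lead? The step has a -54.2 kcal/mol reaction energy at B3LYP-D3(BJ)/def2-SVP in the gas phase, in electronic energy, between the minima at the two ends of the path. The path has a -53.9 kcal/mol reaction energy at ωB97M-V/def2-TZVP//B3LYP-D3(BJ)/def2-SVP in the gas phase, in electronic energy, between the minima at the two ends of the path. The blind forecast of -55.0 kcal/mol for the reaction energy in electronic energy between the minima at the two ends of the path at ωB97M-V/def2-TZVP//B3LYP-D3(BJ)/def2-SVP in the gas phase came out 1.1 kcal/mol too low, which counts as a hit.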